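`COC(=O)[CH-:9][S@+:4](C)[CH2:8][C:7](C(F)(F)F)=[CH2:1]`

The bond C1-C9 has to be made and the bond C8-S4 has to be broken in `COC(=O)[CH-:9][S@+:4](C)[CH2:8][C:7](C(F)(F)F)=[CH2:1]>>COC(=O)[C@H:9]([CH2:1][C:7](C(F)(F)F)=[CH2:8])[S:4]C`: what are the two molecules, and what changes between them?

As drawn, from left to right, this step is a [2,3]-sigmatropic rearrangement of an allylic sulfonium or ammonium ylide.

On the left stands an overall neutral molecule with two formal charges. S4 is a positive sulfur bonded to three carbons: a methyl group, C8 and C9. C9 is a negative carbon that bears one hydrogen and the methyl ester group. C8 is a methylene joined to C7, and C7 carries the trifluoromethyl group and a double bond to the methylene end C1. S4 is drawn as a stereocentre with a defined configuration.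

On the right stands a neutral thioether with no formal charges. S4 is bonded to two carbons, the methyl group and C9, and C8-S4 is lost. The new bond C1-C9 gives C9 four different partners: one hydrogen, the methyl ester group, S4 and C1. C9 is drawn as the stereocentre of the product. C1 is a methylene joined to C7. C1-C7 drops to a single bond and C7-C8 rises to a double bond, with C8 as the new methylene end.

The geometries come from B3LYP-D3(BJ)/def2-SVP and stay the same at both levels; the comparison is of electronic energies in the gas phase; reaction energies are differences between the reactant and the product, each at its lowest located minimum.

At B3LYP-D3(BJ)/def2-SVP this step's reaction energy is -37.5 kcal/mol; at B3LYP-D3(BJ)/def2-TZVP it is -31.7 kcal/mol; the shift is +5.8 kcal/mol.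

Within the class, over 43 counted steps, the same change of level shifts the reaction energy by +5.6 kcal/mol in the median, by +1.6 kcal/mol to +6.2 kcal/mol in eight of ten; this step is among those counted and lies inside that span.

For a further step of this class, the estimate of the reaction energy at B3LYP-D3(BJ)/def2-TZVP is the value at B3LYP-D3(BJ)/def2-SVP plus 5.6 kcal/mol, allowing 4.0 kcal/mol (how far the span above reaches from its median); what the margin covers is the shift's spread among the counted steps, not the error of either level.

Applied to this step, the rule turns -37.5 kcal/mol into -31.9 kcal/mol (plus 5.6 kcal/mol); the calculation at B3LYP-D3(BJ)/def2-TZVP has -31.7 kcal/mol, 0.2 kcal/mol away, inside the margin.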